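`[Ru:1]<-1(=[CH:5]c2ccc(F)cc2)([Cl:6])([Cl:3])(<-[CH2:2]=[CH:4]1CC(=O)[C@@H]1[C@@]2(O)[C@@H](CC1)CC(=O)C2=C)<-[C]1N(c2c(cccc2C)C)C=CN1c1c(C)cccc1C`

Next to the metal sit a para-fluorobenzylidene group, joined to Ru1 through C5, and an alkene made up of C2 and C4, in which C2 carries hydrogens alone and C4 a ketone-bearing chain ending in a fused bicyclic hydroxy enone: `[Ru:1]<-1(=[CH:5]c2ccc(F)cc2)([Cl:6])([Cl:3])(<-[CH2:2]=[CH:4]1CC(=O)[C@@H]1[C@@]2(O)[C@@H](CC1)CC(=O)C2=C)<-[C]1N(c2c(cccc2C)C)C=CN1c1c(C)cccc1C>>[Ru:1]1([Cl:3])(<-[C]2N(c3c(C)cccc3C)C=CN2c2c(C)cccc2C)([Cl:6])[C@@H:5](c2ccc(cc2)F)[CH2:2][C@@H:4]1CC([C@H]1CC[C@H]2CC(=O)C([C@@]12O)=C)=O`. At the start Ru1 bears a dixylyl imidazolylidene carbene and two chloride ligands. An arrow shows a ligand atom that lends electrons to the metal, and arrows from neighbouring carbons stand together for one side-on hold. What happens here is the closure of a four-membered ring from a ruthenium carbene and a bound alkene. In the drawing C5-C2 forms; the side-on hold of the alkene gives way to a bond from C4 to Ru1. Both energies and geometries are those of OrbMol v2 (a neural network potential); OrbMol v2 aims to copy ωB97M-V/def2-TZVPD, and a small network trained at this level on like steps corrected energies and geometries alike. The complex was treated as a singlet throughout.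

The forecaster saw the structures, the type of step, the method and a remark on the start, and no number. The forecaster judged that the strongly donating carbene opposite the bound alkene made the closure easy, as it stabilised the metallacycle (which the forecaster mistakenly called electron-rich, though it is electron-poor at the metal) and kept the forming metal-carbon bonds soft. It expected the chlorides to move from a bent arrangement towards a roughly linear one, a rearrangement that it reasoned would cost little. It judged the union of C5 with the unsubstituted terminus C2 to be the favourable orientation, as the least hindered alkene carbon met the crowded carbene carbon. It reasoned that the substituted carbon C4 stayed on the metal, which left groups on both metal-bound ring carbons, and it expected the fluorophenyl group and the keto-bearing chain to press against the xylyl rings and the chlorides, raising both the saddle point and the product compared with plain ethylene. It counted the loss of conjugation between the benzylidene and the metal-carbon double bond, as C5 became tetrahedral, as a further small penalty, and it gave the para fluorine almost no effect. It reasoned that the ketone beside the chain slightly weakened alkene donation and left the starting complex a little less stabilised, which offset part of this cost. The forecaster therefore expected a low barrier and a step slightly downhill, as a carbon-carbon sigma bond replaced a pi bond and the side-on hold, with a saddle point early to central.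

Gas-phase electronic energy is meant, counted from the starting form. The step involves a climb of 2.8 kcal/mol to the saddle point. The barrier is that of a single initial conformer. For the barrier the forecast came to 8.5 kcal/mol, 5.7 kcal/mol too high. The end lies 3.0 kcal/mol below the start. On the end minus the start the forecaster named -1.0 kcal/mol, which is 2.0 kcal/mol too high.

The new ring contains Ru1, C5, C2 and C4, with the fluorophenyl group on C5 and the ketone-bearing chain on C4. C5-C2 passes from 2.09 Å at the top of the barrier to 1.59 Å in the final form. For C5-C2 at the saddle point the forecast was 2.15 Å, 0.06 Å too long. C4-C2 is 1.36 Å in the starting form, 1.42 Å at the top of the barrier and 1.58 Å in the final form. Ru1-C5 is 1.84 Å in the starting form, 1.86 Å at the top of the barrier and 1.97 Å in the final form. Ru1-C4 goes from 2.10 Å at the top of the barrier to 1.94 Å in the final form. At the top of the barrier Ru1-C2 is 2.26 Å, in the final form 2.20 Å. Though it is not drawn, at the end C2 is in contact with Ru1. The angle Cl6-Ru1-Cl3 is 169° in the starting form, 172° at the top of the barrier and 176° in the final form. In one direction, forward or back, the barrier lies near the method's error. Zero-point energy is left out of the electronic energies. Just this one step of the cycle was calculated.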